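`[RhH:4]<-1(<-[CH2:2]=[CH:1]1C[C@@H](O)C[C@H]1C(C)=CC[C@@H]2[C@]1(C)CCCC2(C)C)(<-[C-]#[O+])(<-[P](C)(C)C)<-[C-]#[O+]`

The organic partner is a terminal alkene, C1-C2, held side-on by Rh4 at the end of a carbon chain; that chain carries a hydroxyl group and runs on to a fused pair of six-membered rings, one with a methyl-bearing ring alkene that stays off the metal, the other with two methyl groups on a single carbon. `[RhH:4]<-1(<-[CH2:2]=[CH:1]1C[C@@H](O)C[C@H]1C(C)=CC[C@@H]2[C@]1(C)CCCC2(C)C)(<-[C-]#[O+])(<-[P](C)(C)C)<-[C-]#[O+]>>[Rh:4]([C@H:1](C[C@H](C[C@@H]1[C@]2(CCCC(C)([C@@H]2CC=C1C)C)C)O)[CH3:2])(<-[P](C)(C)C)(<-[C-]#[O+])<-[C-]#[O+]`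

What happens here is an insertion of an alkene into a rhodium-hydrogen bond that gives the branched alkyl. In the starting complex Rh4 holds trimethylphosphine and two carbon monoxide ligands. A neural network potential named OrbMol v2 supplied both geometries and energies. In the drawing C2-H4 forms while Rh4-H4 and Rh4-C2 break, while C1 stays on the metal and becomes a new stereocentre, and C2 ends as a methyl group. The hydroxyl-bearing carbon and the fused rings take no part in the change.

The drawing leaves several questions open. Does the alkene begin lined up with the rhodium-hydrogen bond, or must it turn first? At the start the alkene lies across the line from Rh4 to H4, so its turn is part of the climb. Has the hydrogen left the metal by the saddle point, or does it still sit between Rh4 and C2? Rh4-H4 is 1.57 Å in the reactant form and 1.63 Å at the saddle, and C2-H4 runs from 1.59 Å in the transition structure to 1.09 Å in the product form. How tightly is the carbon pair held at that point? At the transition state Rh4-C2 is 2.24 Å, and Rh4-C1 is 2.15 Å in the transition structure. How far has the alkene opened on its way to a single bond? C1-C2 runs from 1.39 Å through 1.43 Å at the transition state to 1.53 Å. What shape do the migrating hydrogen and its partners take at the saddle? The angle C1-Rh4-H4 is 77° at the transition state, and the angle Rh4-H4-C2 is 88° in the transition structure.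

OrbMol v2 approximates ωB97M-V/def2-TZVPD; a small network taught at this level on like steps corrected the electronic energies. Forms with the ligands rearranged were not computed. The zero is the starting form, with gas-phase electronic energy. The insertion requires a climb of 16.3 kcal/mol to the saddle point. One initial conformer underlies the barrier. The end lies 4.1 kcal/mol below the start. Zero-point energy is not part of the electronic energies, and a hydrogen moves in this step.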